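In `O=C1C[C@@]2(C[C@H:6]3[CH:1]=[CH:4][C@@H:2]2[C:5](=O)[O:7]3)C(=O)O1>>O=[C:5]=[O:7].O=C1C[C@@]2(C[CH:6]=[CH:1][CH:4]=[CH:2]2)C(=O)O1`, the carbonyl carbon C5 is bonded to C2 and the ring oxygen O7 is bonded to C6. The step drawn here, read from left to right, is a retro-Diels-Alder loss of carbon dioxide from the bicyclic adduct of a 2-pyrone and an alkene.

What else is attached at C2 and C6? C2 carries one hydrogen, the alkene carbon C4 and a carbon shared between two rings. C6 carries one hydrogen, the alkene carbon C1 and a methylene group. C5 bears a carbonyl oxygen besides its bonds to C2 and O7.

What is the reactant as a whole? `O=C1C[C@@]2(C[C@H]3C=C[C@@H]2C(=O)O3)C(=O)O1` is built on a six-membered ring of carbons, spanned by a lactone bridge of one carbonyl carbon and one oxygen. The shared carbon also belongs to a five-membered cyclic anhydride, whose other ring members are a methylene group, two carbonyl carbons and the oxygen between those carbonyl carbons.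

What stands on the product side? One molecule is `O=[C:5]=[O:7]`, made of C5, O7 and the carbonyl oxygen of C5. The other is `O=C1C[C@@]2(C[CH:6]=[CH:1][CH:4]=[CH:2]2)C(=O)O1`, a six-membered ring of carbons with two carbon-carbon double bonds, spiro-joined to the cyclic anhydride through the shared carbon. In this ring the shared carbon is bonded to C2, and the methylene group is bonded to C6.

Which bonds change? C2-C5 and C6-O7 break, and no bond joins two atoms that were apart in the reactant. C2-C4 rises to a double bond, and C1-C6 rises to a double bond. C4-C1 drops to a single bond. O7-C5 rises to a double bond.

The geometries come from B3LYP-D3(BJ)/def2-SVP and stay the same at both levels; the energies are electronic, in the gas phase; reaction energies are differences between the separate, relaxed molecules of the two sides. The reaction energy of this step is -3.7 kcal/mol at B3LYP-D3(BJ)/def2-SVP, -10.5 kcal/mol at B3LYP-D3(BJ)/def2-TZVP, a shift of -6.8 kcal/mol. Among the 384 steps counted for this class, the median shift is -6.7 kcal/mol, with eight of ten between -7.5 kcal/mol and -6.2 kcal/mol; this step is among those counted and lies inside that span. For a further step of this class, the class's rule gives its reaction energy at B3LYP-D3(BJ)/def2-TZVP as the one at B3LYP-D3(BJ)/def2-SVP less 6.7 kcal/mol, usually to within 0.8 kcal/mol (how far the span above reaches from its median); such a margin covers the move from one level to the other and says nothing of the error left at the second. On this step: -3.7 kcal/mol less 6.7 kcal/mol gives -10.4 kcal/mol, against -10.5 kcal/mol at B3LYP-D3(BJ)/def2-TZVP, a gap of 0.1 kcal/mol, inside the margin.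

How often such an estimate holds was counted on some computed cases of the class; for further cases it may hold less often.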